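Which bonds have to be made and broken in the step `C[C:1](C)=[N:7]/[C:3](N)=[N:2]/N>>C[C:1]1(C)[N:7]=[C:3](N)[N:2]1N`, and what barrier does it have?

Start with what has to be made and what has to be broken: C1-N2 has to be made, no bond has to be broken outright, and C1-N7, C3-N7 and C3-N2 each change their order. The steps of its class are taken from two public data sets and computed anew: those in which the same pattern of bonds between the same elements forms, breaks and changes in order.

Now take the reactant. It is an open chain with no ring, and the stretch that reacts runs C1, N7, C3, N2. C1 carries two methyl groups and a double bond to N7. N7 carries a single bond to C3 and bears no hydrogen and no other group. C3 carries an amino group and a double bond to N2. N2 carries an amino group of its own, so a nitrogen-nitrogen single bond stands on it. The chain thus holds two double bonds, one on each side of N7, and C1 and N2 stand at the two ends of the stretch.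

In the step, C1-N2 forms as a new bond between those two ends. C1-N7 drops to a single bond. C3-N7 rises to a double bond. C3-N2 drops to a single bond. The bonds to the methyl groups and the amino groups stay as drawn on both sides. At the saddle point the reacting atoms C1, N2, C3 and N7 form a ring of four atoms.

What is new in the product is a ring of four atoms, closed by C1-N2. C1 now bears its two methyl groups and single bonds to both ring nitrogens, and N2 bears three single bonds, one of them to its amino group.

Both barriers are electronic energies in the gas phase, counted from the minimum at the reactant end of the path, on geometries from B3LYP-D3(BJ)/def2-SVP. This step's barrier reads 31.8 kcal/mol at M06-2X/def2-TZVP and 29.7 kcal/mol at ωB97M-V/def2-TZVP, a move by -2.1 kcal/mol. For that change the class's median is -1.9 kcal/mol over 33 steps computed alike; eight of ten lie between -2.3 kcal/mol and -1.4 kcal/mol; this step lies inside that span. In eight of ten or more of these steps the class's median, added to the barrier at M06-2X/def2-TZVP, gave the barrier at ωB97M-V/def2-TZVP to within 0.5 kcal/mol: on a next step of the class computed alike allow for that much. This step's own sum, 29.9 kcal/mol, misses its barrier at ωB97M-V/def2-TZVP by 0.2 kcal/mol: within the allowance; taken as it is, the barrier at M06-2X/def2-TZVP misses that at ωB97M-V/def2-TZVP by 2.1 kcal/mol; this step is itself among the 33 steps counted.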